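For the step `Brc1ccc([C@@H:9]2[CH2:6][CH:1]=[N:5]2)cc1>>Brc1ccc(/[CH:9]=[N:5]\[CH:1]=[CH2:6])cc1`, which bonds change, what stands at the reacting atoms, and how far along its path does the saddle point lie compared with the other steps of its class?

The one bond to be broken is C6-C9, and no bond between atoms that stand apart in the reactant has to be made. The step drawn here, read from left to right, is a four-electron ring opening of a 1-azetine.

The reactant is a four-membered ring of C9, C6, C1 and N5. Its ring bonds are the single bonds C6-C9, C6-C1 and N5-C9 and the drawn double bond C1-N5. The product is an open chain of the same four atoms, in the sequence C6, C1, N5, C9. When C6-C9 breaks, the ring opens and its two ends, C6 and C9, are no longer joined. In the same step, C6-C1 rises to a double bond, N5-C9 rises to a double bond, and C1-N5 drops to a single bond. The drawn product therefore has a double bond at each end of the chain, and the two are linked by the single bond C1-N5.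

Now the groups at these atoms. C9 is the one ring atom that bears a group other than hydrogen: it carries a para-bromophenyl group and one hydrogen, and it is the stereocentre of the reactant. That stereocentre is gone in the product, where C9 keeps both its aryl group and its hydrogen and stands at the end of the chain. The bromine sits on the benzene ring, para to C9, and on none of the reacting atoms. C6 is a methylene carbon in the ring, with two hydrogens, and becomes the methylene end of the chain. C1 carries one hydrogen on both sides of the arrow. N5 carries neither hydrogen nor any group on either side. As drawn, the aryl group on C9 and the vinyl group on N5 stand on the same side of the double bond N5-C9.

Counted from the minimum at the reactant end of the path, the energies are electronic, at B3LYP-D3(BJ)/def2-SVP in the gas phase; how far a bond has come is measured by the share made of its change in Wiberg bond order from end to end of the path. 34.5 kcal/mol is the barrier, -7.5 kcal/mol the reaction energy. The saddle point has C6-C9 at 2.16 Å (bond order 0.53). At the saddle point the breaking bond has come 47% of its way; its class, 284 steps computed alike, has a median of 46%, with eight of ten from 44% to 50%: this step lies inside that span. Cut in two at their median reaction energy, -6.2 kcal/mol, these steps part so: the more downhill half has its saddle points at a median of 45%, the other half at 47%: in this class the bonds have come less far at the saddle points of the more downhill steps; this step is of the more downhill half. Three classes computed alike, in the order of their median reaction energies, each with that median and with the median of how far the bonds have come at its saddle points: an epoxidation of an alkene by a peracid (the Prilezhaev reaction), 120 steps: -52.6 kcal/mol, 28%; a 1,3-dipolar cycloaddition of a sulfine (a thiocarbonyl oxide) to an alkene, 299 steps: -30.6 kcal/mol, 37%; this step's class, 284 steps: -6.2 kcal/mol, 46%. Within 4 points of the median of this step's class: there lie eight of ten or more of its steps, and so much a next step of the class has to allow for; less far the more downhill that next step is. At the more reliable ωB97M-V/def2-TZVP the median reaction energy for the 1,3-dipolar cycloaddition of a sulfine to an alkene would be about -27 kcal/mol in place of -30.6 kcal/mol.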